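Start with what sits on the reacting atoms in `CC(C)(c1ccc(Cl)cc1)[S@H+:4][SiH2-:1]>>CC(C)(c1ccc(Cl)cc1)[S:4][SiH3:1]`. The step drawn here, read from left to right, is a shift of a hydrogen from sulfur to silicon in the Lewis adduct of a silylene with a single thiol molecule, the second half of the insertion into the S-H bond, computed in the gas phase. In the reactant `CC(C)([SH+:4][SiH2-:1])c1ccc(Cl)cc1`, S4 has three partners: H4, Si1 and a carbon. That carbon holds two methyl groups and a benzene ring, and the ring has a chlorine at the position opposite that carbon. S4 bears the formal positive charge of the adduct. Si1 bears the formal negative charge, and beyond S4 its partners are two hydrogens. H4 is the one hydrogen on S4. Two bond changes are drawn: the Si1-H4 bond forms and the S4-H4 bond breaks, as H4 passes from S4 to Si1. In the product `CC(C)([S:4][SiH3:1])c1ccc(Cl)cc1`, S4 is a neutral sulfur with two partners, Si1 and the carbon with the methyl groups. Si1 is a neutral silicon with four partners, S4 and three hydrogens, the former H4 among them. Barriers are heights above the reactant at its lowest located minimum; barriers are told in electronic energy, at B3LYP-D3(BJ)/def2-SVP; a solvent model enters by single points alone, on the geometries optimised in the gas phase. For this step a barrier of 17.7 kcal/mol in the gas phase stands beside one of 21.3 kcal/mol in a conductor-like polarizable continuum model of acetonitrile; the shift with the change of medium is +3.6 kcal/mol. With 141 steps of this class counted, the barrier shifts by a median of +3.7 kcal/mol, in eight of ten steps by +2.8 kcal/mol to +4.6 kcal/mol; this step belongs to those counted and lies within that span. Where a further step of this class comes in, add 3.7 kcal/mol to the value in the gas phase, and the result estimates that step's barrier in the conductor-like model of acetonitrile, the margin being 0.9 kcal/mol (so far does the span reach from its median); that margin is on the change of medium alone. With this step's own numbers the rule reads 17.7 kcal/mol plus 3.7 kcal/mol, or 21.4 kcal/mol, and the calculation in the conductor-like model of acetonitrile has 21.3 kcal/mol; the two lie 0.1 kcal/mol apart, inside the margin; had nothing been added, 3.6 kcal/mol would lie between the two.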